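Let us put the step on the board and take our time with it: `CO[B:6](OC)[CH2:4]/[CH:9]=[CH:3]/C(C)=O>>CO[B:6](OC)[C@@H:3](C(C)=O)[CH:9]=[CH2:4]`. As drawn, from left to right, this step is a 1,3-borotropic shift of an allylboron compound.

The forecaster pictured a boron atom walking from C4 to C3 with its empty p orbital bridging both ends of the allyl unit. At the transition state that boron would be partly bonded to both carbons.

Before we follow that thought further, let us read the drawing ourselves. On the left, B6 carries two methoxy groups and sits on the methylene carbon C4. C4 is joined to C9, C9 shares the double bond with C3, and C3 bears the acetyl group. On the right, B6 sits on C3, and the double bond lies between C4 and C9. B6-C3 forms and B6-C4 breaks, while C4-C9 rises to a double bond and C9-C3 drops to a single bond. The methoxy groups stay on B6 on both sides, and the acetyl group stays on C3.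

Now back to the forecast. The forecaster reasoned that the two methoxy groups would donate into the empty boron orbital. That donation should make boron less electrophilic, and it should raise the barrier. The forecaster argued that the acetyl group would lose its conjugation with the alkene on the way to the product. That loss should make the step somewhat uphill, and the forecaster reasoned that this bias would make the bond to C3 a little shorter than the bond to C4. The forecaster expected the two partial boron-carbon bonds to be nearly equal and both stretched beyond a normal boron-carbon bond. The forecaster concluded that the transition state would be central and guessed a figure for the barrier as well.

Now we turn to the calculation, and we start with the boron atom and the two carbons it moves between. How long do its two partial bonds get? For the breaking bond, the calculation has a B6-C4 distance of 1.60 Å at the reactant end of the path and then a B6-C4 distance of 1.93 Å at the transition state. On that bond, the forecast of 2.24 Å for B6-C4 is 0.31 Å longer than the calculated value. For the new bond, the optimised structure has a B6-C3 distance of 1.99 Å. The forecast of 2.18 Å for B6-C3 is 0.19 Å longer than the calculated value. The path ends with a B6-C3 distance of 1.61 Å at the product end of the path. Setting the two partial bonds side by side, B6-C4 at the transition state, 1.93 Å, is shorter than B6-C3, 1.99 Å. The forecaster's guess that the bond to C3 would be the shorter of the two does not hold.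

How far has each bond come? We need a measure for that, and by bond order is meant the Wiberg bond order in the IAO basis, by charge the IAO charge, at B3LYP-D3(BJ)/def2-SVP. The computed structure carries a B6-C3 bond order of 0.38 at the transition state and a B6-C4 bond order of 0.44. Along the carbon chain it carries a C4-C9 bond order of 1.32 and a C9-C3 bond order of 1.24. B6-C3 has made 42% of its change in bond order, and B6-C4 has made 53% of its change in bond order. On average the two forming and breaking bonds stand at 48% of their change in bond order, with a synchronicity of 0.88 at the transition state. As for the position of the saddle point, the blind forecast that the transition state would be central holds: the saddle point is central. The path has a single stage.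

Where does the charge sit along the way? On boron the calculation has 0.50 e on B6 at the reactant end of the path and then 0.53 e on B6 at the transition state. On the carbon that B6 leaves we find -0.41 e on C4 at the reactant end of the path and then -0.35 e on C4 at the transition state. On the carbon that B6 reaches we find -0.23 e on C3 at the reactant end of the path and then -0.27 e on C3 at the transition state.

Now we need energies on the board. What follows is electronic energy at ωB97M-V/def2-TZVP on geometries from B3LYP-D3(BJ)/def2-SVP in the gas phase wherever nothing else is named, with each barrier counted from the reactant at its lowest located minimum. For the two sides of the step, the calculation gives a 1.9 kcal/mol reaction energy in electronic energy between the separate, relaxed molecules of the two sides at ωB97M-V/def2-TZVP//B3LYP-D3(BJ)/def2-SVP in the gas phase. What does a continuum around the molecule do to the climb? Going from the gas phase to the SMD (solvation model based on density) continuum model of acetonitrile at B3LYP-D3(BJ)/def2-SVP, in electronic energy, moves the barrier, counted from the reactant at its lowest located minimum, by 0.8 kcal/mol, which counts as about the same. Going from the gas phase to the SMD (solvation model based on density) continuum model of toluene at B3LYP-D3(BJ)/def2-SVP, in electronic energy, moves the barrier, counted from the reactant at its lowest located minimum, by 0.7 kcal/mol, which counts as about the same.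

That leaves the height of the climb itself, which we write down method by method. On the geometries optimised at B3LYP-D3(BJ)/def2-SVP, the saddle point's and those of the minima on both sides, the barrier in electronic energy above the reactant at its lowest located minimum in the gas phase comes to 37.0 kcal/mol at B3LYP-D3(BJ)/def2-SVP, 33.6 kcal/mol at M06-2X/6-31G(d), 33.0 kcal/mol at PBE0-D3(BJ)/def2-SVP, 37.7 kcal/mol at ωB97X-D/6-311+G(d,p) and 36.4 kcal/mol at ωB97M-V/def2-TZVP. The blind forecast of 27.0 kcal/mol for the barrier in electronic energy above the reactant at its lowest located minimum at ωB97M-V/def2-TZVP//B3LYP-D3(BJ)/def2-SVP in the gas phase lies 9.4 kcal/mol under the calculated value.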